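In `CC(=O)[c:7]1nc[cH:3][n:5][n:6]1.CC(C)C[C:8]#[CH:1]>>CC(=O)[c:7]1nc[cH:3][c:8](CC(C)C)[cH:1]1.[N:5]#[N:6]`, an acetyl group sits on C7 of the six-membered ring and a hydrogen sits on C3, while the alkyne carries an isobutyl group on C8 and a hydrogen on its terminal carbon, C1. As drawn, from left to right, this step is a Diels-Alder reaction of a triazine or pyridazine with an alkyne in which dinitrogen leaves in the same kinetic step. From the saddle point the path followed at this level leads down to the aromatic ring and dinitrogen and passes the bicyclic adduct's geometry without stopping at a minimum. The ring compound `CC(=O)[c:7]1nc[cH:3][n:5][n:6]1` is a triazine, with three nitrogens among its six ring atoms. C7 is bonded to N6, C3 is bonded to N5, and N5 and N6 are bonded to each other; on the other side of the ring, an unlabelled nitrogen and an unlabelled carbon bearing hydrogen link C7 to C3. The partner `[CH:1]#[C:8]CC(C)C` is a terminal alkyne with a triple bond between C1 and C8. Two bonds form between the molecules: C7-C1 and C3-C8. Two ring bonds break: C7-N6 and N5-C3. N5 and N6 leave as dinitrogen, `N#N`, with a triple bond between them, and the C1-C8 triple bond becomes an aromatic ring bond. The new ring of `CC(=O)[c:7]1[cH:1][c:8](CC(C)C)[cH:3]cn1` is a pyridine with one ring nitrogen, and C1 and C8 now link C7 to C3 in it. In this ring, C7 bears the acetyl group, C8 bears the isobutyl group, and C1 and C3 each bear a hydrogen. The two barriers are taken from the separated molecules; one level serves throughout, B3LYP-D3(BJ)/def2-SVP in the gas phase, for geometries and harmonic frequencies too; in this class two molecules meet at the saddle point. At absolute zero the vibrations still hold energy, the zero-point energy; its change up to the saddle point corrects the electronic barrier. This step's correction, +0.6 kcal/mol, is the barrier with zero-point energy, 18.5 kcal/mol, less the electronic barrier, 17.9 kcal/mol. Four in five corrections among 296 counted steps of this class fall between +0.5 kcal/mol and +1.1 kcal/mol; the median is +0.8 kcal/mol; the step told here lies inside that range. An estimate for a further step of the class: its electronic barrier and 0.8 kcal/mol on top, give or take 0.3 kcal/mol; at least four counted steps in five bear that out. Here: 18.7 kcal/mol by the sum, 18.5 kcal/mol by the calculation: 0.2 kcal/mol apart, inside the margin.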